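What happens along the path of the step `[CH2:3]=[S+:2][O-:9].C[C:5]#[C:7]c1c(F)c(F)c(F)c(F)c1F>>C[C:5]1=[C:7](c2c(F)c(F)c(F)c(F)c2F)[CH2:3][S:2][O:9]1`, where does its transition state lie, and how high is its barrier?

The step drawn here, read from left to right, is a 1,3-dipolar cycloaddition of a sulfine (a thiocarbonyl oxide) to an alkyne.

The reactant end of the path holds two molecules, `[CH2:3]=[S+:2][O-:9]` and `C[C:5]#[C:7]c1c(F)c(F)c(F)c(F)c1F`. In the first, C3 is a methylene carbon joined by a double bond to S2. S2 carries the formal positive charge and a single bond to O9, and O9 carries the formal negative charge. The atoms C3, S2 and O9 make a chain with a carbon at one end and an oxygen at the other. In the second molecule, C5 and C7 are joined by a triple bond. C5 bears a methyl group, and C7 bears a benzene ring with five fluorine atoms on it.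

The product end holds `C[C:5]1=[C:7](c2c(F)c(F)c(F)c(F)c2F)[CH2:3][S:2][O:9]1`. Its new ring has five atoms, and read round the ring they are C5, C7, C3, S2 and O9. The formal charges on S2 and O9 are gone, the methyl group stays on C5, and the fluorinated ring stays on C7. Setting the two ends side by side tells which bonds must change. Two bonds form: C3-C7 joins the carbon end of the chain to the alkyne carbon with the fluorinated ring, and O9-C5 joins the oxygen end of the chain to the alkyne carbon with the methyl group. C3-S2 drops to a single bond. C7-C5, drawn triple at the reactant end, is drawn double in the product.

What remains to ask concerns the path itself. By bond order is meant the Wiberg bond order in the IAO basis. Energies are given in electronic energy at B3LYP-D3(BJ)/def2-SVP in the gas phase, unless something else is named, and a barrier is counted from the complex of the two partners.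

How far apart do C3 and C7 stand at the outset, and O9 and C5?

At 3% of the stretch of the path in which the bonds change the electronic energy at B3LYP-D3(BJ)/def2-SVP in the gas phase is 12.3 kcal/mol above the complex of the two partners, with C3-C7 at 2.68 Å (bond order 0.06), O9-C5 at 2.47 Å (0.07).

Where does the transition state lie?

The transition state lies at 37% of the stretch of the path in which the bonds change. Judged by how far the bond changes have come, the transition state is early. The path runs in one stage.

How high is the barrier? The calculation finds a 20.3 kcal/mol barrier in electronic energy above the complex of the two partners at B3LYP-D3(BJ)/def2-SVP in the gas phase, and beside it stands a 27.1 kcal/mol barrier in electronic energy above the complex of the two partners at ωB97M-V/def2-TZVP//B3LYP-D3(BJ)/def2-SVP in the gas phase.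

What lengths do C3-C7 and O9-C5 reach then?

At 50% of the stretch of the path in which the bonds change the electronic energy at B3LYP-D3(BJ)/def2-SVP in the gas phase is 17.1 kcal/mol above the complex of the two partners, with C3-C7 at 2.09 Å (bond order 0.53), O9-C5 at 2.01 Å (0.47). At 50% of that stretch the path is not yet at its end: the energy there lies 73.8 kcal/mol above the minimum at the product end of the path. The step has a reaction energy of -56.7 kcal/mol in electronic energy between the minima at the two ends of the path at B3LYP-D3(BJ)/def2-SVP in the gas phase. The def2-SVP basis is too small for the bonds of oxidised sulfur. This step's reaction energy is better taken from ωB97M-V/def2-TZVP, which on the same geometries gives -47.8 kcal/mol.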